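`COC(=O)[C:4]1=[C:1](CC#N)[CH2:2][S:9](=O)(=O)[CH2:5]1`

Let us start with what hangs on the ring. C4 carries the methyl ester, with its carbonyl carbon bonded straight to the ring carbon. C1 carries a cyanomethyl group, so a methylene stands between the ring and the cyano group. C1 and C4 are joined by the drawn double bond. Next to them sit two methylene carbons: C2 beside C1, and C5 beside C4. Both methylenes are bonded to S9, and S9 carries two oxygens. The ring as drawn has five atoms. The step on the board is `COC(=O)[C:4]1=[C:1](CC#N)[CH2:2][S:9](=O)(=O)[CH2:5]1>>COC(=O)[C:4]([C:1](CC#N)=[CH2:2])=[CH2:5].O=[S:9]=O`.

The step drawn here, read from left to right, is a cheletropic loss of sulfur dioxide from a 3-sulfolene to a diene.

Reading across the arrow, we can list what must change. C2-S9 breaks and C5-S9 breaks. The sulfur leaves with its two oxygens as `O=S=O`. C2-C1 rises to a double bond, C4-C5 rises to a double bond, and C1-C4 drops to a single bond. That leaves the open chain `[CH2:2]=[C:1](CC#N)[C:4](=[CH2:5])C(=O)OC`. The carbons run C2, C1, C4, C5 on both sides of the arrow, and what differs is the sulfur that bridges the two ends on the left. The ester sits on C4 and the cyanomethyl group on C1 on both sides as well. What tells the two methylene ends apart is the neighbour each one has.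

Before any number goes up, we retell what a forecaster reasoned from these structures alone. The forecaster reasoned that the loss should be thermally allowed as a concerted process. It expected a single saddle point, with both carbon-sulfur bonds stretching in the same stage. The forecaster thought the cyanomethyl group on C1 would do little to the bond to C2 through its intervening methylene. It reasoned, mistakenly, that the ester on C4 would gain conjugation as C4-C5 took on double-bond character; the ester is already conjugated with C1-C4 and only trades one double bond for the other. On that premise, the gain should favour the developing methylene at C5 over the one at C2. The forecaster concluded that C5-S9 should be the bond to run ahead of C2-S9. The forecaster judged that the transition state should be central along the bond changes. It reasoned that the cost of breaking two carbon-sulfur bonds would outweigh the gain in conjugation. It also guessed a value for the barrier.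

Now we turn to the calculation, and two conventions go up in the corner of the board. Energies are given in electronic energy at B3LYP-D3(BJ)/def2-SVP in the gas phase, unless something else is named, and a barrier is counted from the minimum at the reactant end of the path. Bond orders are Wiberg bond orders in the IAO basis and charges are IAO charges.

We walk the path from the reactant end towards the product end. At every stop we look at the pair of bonds to sulfur, C2-S9 and C5-S9, and we write the energy beside them. 24% into the stretch of the path in which the bonds change, the electronic energy at B3LYP-D3(BJ)/def2-SVP in the gas phase stands at 13.2 kcal/mol above the minimum at the reactant end of the path; C2-S9 is 2.08 Å long (bond order 0.56), C5-S9 is 1.98 Å long (0.63).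

Now we go to the top of the climb. Where along the stretch of change does it sit? The transition state comes at 51% of the stretch of the path in which the bonds change. The blind forecast that the transition state would be central holds: judged by how far the bond changes have come, the transition state is central.

How high is that saddle point? The calculation gives a barrier of 21.2 kcal/mol in electronic energy above the minimum at the reactant end of the path at B3LYP-D3(BJ)/def2-SVP in the gas phase. Beside it we write a barrier of 34.8 kcal/mol in electronic energy above the minimum at the reactant end of the path at ωB97M-V/def2-TZVP//B3LYP-D3(BJ)/def2-SVP in the gas phase. The blind forecast of 34.0 kcal/mol for the barrier in electronic energy above the minimum at the reactant end of the path at B3LYP-D3(BJ)/def2-SVP in the gas phase came out 12.8 kcal/mol too high.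

Let us take the two bonds to sulfur separately now, each with its own mark on the path. C2-S9 is half changed at 42% of the stretch of the path in which the bonds change. C5-S9 is half changed at 50% of that stretch. As for their sequence, the blind forecast that C5-S9 would change before C2-S9 along the path has the numbers leaning against it: they put C2-S9 ahead, though not by enough on every measure for a firm call.

How many stages does the whole change take? The forecast that the path would run in one stage holds: along the path the bonds change in one stage.

Beyond the saddle point we read the same pair of bonds once more, with their lengths and bond orders beside the energy. 76% into the stretch of the path in which the bonds change, the electronic energy at B3LYP-D3(BJ)/def2-SVP in the gas phase stands at 16.2 kcal/mol above the minimum at the reactant end of the path; C2-S9 is 2.66 Å long (bond order 0.11), C5-S9 is 2.57 Å long (0.14). At 76% of that stretch the path is not yet at its end: the energy there lies 16.2 kcal/mol above the minimum at the product end of the path. The computed step has a 0.0 kcal/mol reaction energy in electronic energy between the minima at the two ends of the path at B3LYP-D3(BJ)/def2-SVP in the gas phase. Oxidised sulfur needs a larger basis than def2-SVP. With the geometries unchanged, a better level, ωB97M-V/def2-TZVP, gives this step a reaction energy of +12.2 kcal/mol.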